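Look at the two reactants before anything else. The first is `N[C:3](O)=[CH2:7]`: C3 carries an amino group and a hydroxyl group and is double-bonded to the terminal methylene C7. The second is `C=C[NH:4][CH3:8]`: N4 carries a vinyl group, the hydrogen H4 and a methyl group, whose carbon is C8 and one of whose hydrogens is H8. The products are `C=C[N:4]=[CH2:8]` and `N[CH:3](O)[CH3:7]`.

Which bonds have to change? Two hydrogens change owner. H4-N4 breaks and C3-H4 forms. H8-C8 breaks and C7-H8 forms. In the drawn structures C8-N4 rises to a double bond and C3-C7 drops to a single bond. How many atoms take part? Count them round: C3, H4, N4, C8, H8, C7, a ring of six atoms at the transition state.

What would you guess from the drawings alone? A forecaster who saw only the structures tried it. The forecaster reasoned that the amino and hydroxyl groups on C3 should make C7 strongly nucleophilic. It reasoned that the lone pair on N4 would push electron density into the lengthening bond at C8. The forecaster pictured a stretched bond from C8 to H8 and expected the new bond from H8 to C7 to be still fairly long. The forecaster concluded that the cleavage would be further along in bond order than the formation. For the energy, the forecaster thought that the reactant with the two heteroatoms on C3 was a high-energy tautomer and that the step would therefore release energy. It reasoned that this should pull the barrier down, and it held that breaking two bonds to hydrogen at once would still carry a cost of its own.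

Now the saddle point itself. The calculation gives 1.23 Å for C7-H8 and 1.56 Å for C3-H4 and 1.60 Å for H8-C8 and 1.15 Å for H4-N4 at the transition state. For the forming bond to C7, the forecast of 1.42 Å for C7-H8 came out 0.19 Å too long. For the breaking bond at C8, the forecast of 1.32 Å for H8-C8 came out 0.28 Å too short.

How far has each bond come? You need a convention for that question: the charges are IAO charges and the bond orders are of Wiberg's kind, in the IAO basis, at B3LYP-D3(BJ)/def2-SVP on the data set's geometries. On the pair that moves H8: C7-H8 has made 68% of its change in bond order at the transition state, and H8-C8 has made 69% of its change in bond order. On the pair that moves H4: C3-H4 has made 29% of its change in bond order, and H4-N4 has made 30% of its change in bond order. Set the two hydrogens side by side: at the transition state, C7-H8 is further along than C3-H4, and H8-C8 is further along than H4-N4 at the transition state. On the two bonds of H8 against each other: the blind forecast that H8-C8 would be further along than C7-H8 at the transition state stays open: the calculation does not settle it. And the ring as a whole? By the calculation, on average the four forming and breaking bonds stand at 49% of their change in bond order at the transition state, and the transition state is central.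

Where does the charge sit in that ring? The calculation finds C7 with a charge of -0.39 e at the transition state and C3 with a charge of 0.21 e. The two hydrogens appear as H8 with a charge of 0.13 e and H4 with a charge of 0.20 e.

Only now the energies, and here is the convention for them: the level is B3LYP-D3/TZVP in the gas phase and the energies are given in electronic energy, unless something else is named; a barrier is counted from the separate reactants, each as the data set optimised it on its own. The energies are the RGD1 data set's own, at B3LYP-D3/TZVP; the set assigned the saddle point to this reaction with a trained classifier and reports no path followed from it at a DFT level; bond orders and charges are ours, at B3LYP-D3(BJ)/def2-SVP on the data set's geometries. How high is the climb? The calculation gives a barrier of 53.4 kcal/mol in electronic energy at B3LYP-D3/TZVP in the gas phase (above the separate reactants, each as the data set optimised it on its own). Against that number, the blind forecast of 29.0 kcal/mol for the barrier in electronic energy at B3LYP-D3/TZVP in the gas phase (above the separate reactants, each as the data set optimised it on its own) came out 24.4 kcal/mol too low. How do the two sides compare? The calculation gives a reaction energy of 2.2 kcal/mol in electronic energy at B3LYP-D3/TZVP in the gas phase (between the molecules of the two sides, each as the data set optimised it on its own). At this level, the forecaster's guess that the step would release energy did not hold. For the way back the calculation gives a 51.2 kcal/mol reverse barrier in electronic energy at B3LYP-D3/TZVP in the gas phase (above the separate products, each as the data set optimised it on its own). A second calculation, at the more reliable ωB97M-V/def2-TZVP//B3LYP-D3(BJ)/def2-SVP and with each molecule at its lowest located minimum, gives this step a forward barrier of 62.5 kcal/mol.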